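What happens at the transition state of a cycloaddition when we swap a group that stands on no reacting atom? Let us put the first case on the board: `C=C[N:3]=[N+:7]=[N-:5].FC(F)(F)C[C:8]#[CH:2]>>C=C[n:3]1[n:7][n:5][cH:2][c:8]1CC(F)(F)F`. The vinyl azide is `C=CN=[N+]=[N-]`, and its partner, the alkyne, is `C#CCC(F)(F)F`. The second case keeps the azide, brings in the alkyne `C#CCc1ccccn1` and ends at `C=Cn1nncc1Cc1ccccn1`.

Now we read the atoms. N3 carries the vinyl group, N5 is the terminal nitrogen, and N7 stands between them. C2 is the alkyne carbon with the hydrogen, and C8 is the alkyne carbon with the methylene arm. Two bonds form, N3-C8 and N5-C2. The product as drawn holds a five-membered ring. The methylene arm bears the trifluoromethyl group in one member and the 2-pyridyl group in the other. So the change sits on the methylene carbon, which is bonded to C8 and takes part in neither new bond.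

Here are our questions. What does the swap do to the barrier? What happens at N3-C8, the bond on the carbon that carries the arm? What happens at N5-C2, on the other alkyne carbon? And where does the step end?

For the energies, here the level is ωB97M-V/def2-TZVP//B3LYP-D3(BJ)/def2-SVP in the gas phase, energies are told in electronic energy and a barrier is measured from the separated molecules, save where something else is named. In the calculation, from the trifluoromethyl member to the 2-pyridyl member the barrier in electronic energy above the separated molecules at ωB97M-V/def2-TZVP//B3LYP-D3(BJ)/def2-SVP in the gas phase goes down by 1.1 kcal/mol, from 20.2 kcal/mol to 19.1 kcal/mol.

Now we go to the two saddle points. We ask about N3-C8, at the carbon that carries the arm, and read it against N5-C2 in each optimised structure. The distances are our way in, and N5-C2 at the transition state of the trifluoromethyl member, 2.12 Å, is shorter than N3-C8, 2.22 Å. In the second case, N5-C2 at the transition state of the 2-pyridyl member, 2.12 Å, is shorter than N3-C8, 2.23 Å.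

A distance is one measure, and we also want the bond orders. Bond orders are Wiberg bond orders in the IAO basis, at B3LYP-D3(BJ)/def2-SVP. Which of the two new bonds has come further in each member? At the transition state of the trifluoromethyl member, N5-C2 and N3-C8 are about equally far along. Likewise, N5-C2 and N3-C8 are about equally far along at the transition state of the 2-pyridyl member. Setting the members side by side, the two members are about the same in the N3-C8 distance, the N5-C2 distance, the share of its change in bond order that N3-C8 has made and the share of its change in bond order that N5-C2 has made, all at the transition state. Where along the path do these saddle points stand? The transition state is early in both members.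

Then we come to the end of the path. In both products the vinyl group stays on N3 and the arm stays on C8, now as part of the ring. For the two products, the reaction energy in electronic energy between the separate, relaxed molecules of the two sides at ωB97M-V/def2-TZVP//B3LYP-D3(BJ)/def2-SVP in the gas phase for the trifluoromethyl member, -71.7 kcal/mol, and that for the 2-pyridyl member, -72.6 kcal/mol, are about the same.

One pair of barriers remains, from the method that supplied the geometries. The barrier in electronic energy above the separated molecules at B3LYP-D3(BJ)/def2-SVP in the gas phase for the trifluoromethyl member, 13.9 kcal/mol, is higher than that for the 2-pyridyl member, 11.9 kcal/mol.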